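The question: which bonds change in the step `CC[C:5]#[N+:6][S-:1].COC(=O)[C:3](C1CC1)=[O:7]>>CC[C:5]1=[N:6][S:1][O:7][C@:3]1(C(=O)OC)C1CC1`, and how high is its barrier? An ethyl group sits on C5 of `CC[C:5]#[N+:6][S-:1]`, the carbon of the carbon-nitrogen triple bond; the neighbouring N6 bears a formal positive charge and carries S1, which bears a formal negative charge. In `COC(=O)[C:3](=[O:7])C1CC1` the carbonyl carbon C3 is double-bonded to O7 and bears a cyclopropyl group and a methyl ester group, whose own carbonyl group stands right next to the reacting one. The step drawn here, read from left to right, is a 1,3-dipolar cycloaddition of a nitrile sulfide to a carbonyl group. This way round is one of two ways in which these two partners could add; calculation alone does not settle which way such partners take in an experiment. The reacting ends of the nitrile sulfide are C5 and S1, and those of the ketone are C3 and O7. Two bonds form: C5-C3 forms between the two carbons, and S1-O7 forms between sulfur and oxygen. C5-N6 drops to a double bond, and C3-O7 drops to a single bond. The product `CC[C:5]1=[N:6][S:1][O:7][C@:3]1(C(=O)OC)C1CC1` holds a new five-membered ring and carries no formal charges. In it C3 bears O7, C5, the cyclopropyl group and the ester group, and C5 bears the ethyl group. In the steps of this class two molecules meet at the saddle point; either barrier is a height above the separated molecules; energies, harmonic frequencies and geometries are from B3LYP-D3(BJ)/def2-SVP, each gas ideal, 1 atm, 298.15 K. A free energy of activation holds more than the electronic barrier: the changes in zero-point energy and thermal enthalpy, and the entropy change times minus the temperature. This step shows 9.9 kcal/mol as electronic barrier and 24.8 kcal/mol in free energy, hence a correction of +14.9 kcal/mol. Taken alone the entropy term amounts to +14.7 kcal/mol; joining two freely moving molecules into one unit at the saddle point trades translation and rotation for vibration. 52 steps of the class are counted: their median correction is +13.8 kcal/mol, and four of five run from +12.3 kcal/mol to +15.1 kcal/mol; this step's correction lies inside that range. Once 13.8 kcal/mol was added, the electronic barrier came within the margin, 1.5 kcal/mol, of the barrier in free energy in at least four of five counted steps; estimate a further step likewise. For this step the sum is 23.7 kcal/mol, the computed barrier 24.8 kcal/mol: a gap of 1.1 kcal/mol, inside the margin.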